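What changes, atom by atom, when this acyl azide gives dinitrogen and an isocyanate?

Let us start with the groups on the reacting atoms, and with the drawing itself: `O=[C:6]([N:2]=[N+:1]=[N-:8])[c:3]1ccc(C(F)(F)F)cc1>>[N:8]#[N:1].O=[C:6]=[N:2][c:3]1ccc(C(F)(F)F)cc1`.

The step drawn here, read from left to right, is a Curtius rearrangement.

The left side holds a single molecule, an acyl azide. Its carbonyl carbon C6 has three partners: the oxygen, drawn with a double bond, the ring carbon C3, and the azide nitrogen N2. From N2 the azide chain runs on through N1 to N8, with a formal plus charge on N1 and a formal minus charge on N8. C3 belongs to a six-membered benzene ring, and the trifluoromethyl group stands on the ring carbon para to C3.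

The right side holds two molecules. One is dinitrogen, made of N1 and N8 alone, with no formal charge on either atom. The other is an aryl isocyanate, in which N2 stands between C3 and C6, and C6 has two partners, N2 and the oxygen.

Now take the bonds one at a time. C3-N2 is the new bond on the product side. C3-C6 is gone: the ring carbon C3 passes from C6 to N2. N2-N1 is gone as well, and its loss is what separates dinitrogen from the rest of the molecule. C6-N2, a single bond in the reactant, rises to a double bond. N1-N8, drawn double in the reactant, rises to a triple bond.

The geometries come from B3LYP-D3(BJ)/def2-SVP and stay the same at both levels; reaction energies are differences between the separate, relaxed molecules of the two sides; the energies are electronic, in the gas phase.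

For this step the calculation gives a reaction energy of -44.8 kcal/mol at B3LYP-D3(BJ)/def2-SVP and of -49.6 kcal/mol at B3LYP-D3(BJ)/def2-TZVP: a shift of -4.8 kcal/mol.

For this class (224 counted steps), the same change of level shifts the reaction energy by -4.8 kcal/mol in the median, by -5.4 kcal/mol to -4.5 kcal/mol in eight of ten; this step is among those counted and lies inside that span.

As to a further step of the class, take 4.8 kcal/mol off its reaction energy at B3LYP-D3(BJ)/def2-SVP to estimate the one at B3LYP-D3(BJ)/def2-TZVP, allowing 0.6 kcal/mol, that span's farthest reach from its median; the margin is on the shift between the two levels alone, not on how accurate either level is.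

On this step -44.8 kcal/mol less 4.8 kcal/mol gives -49.6 kcal/mol, which is the value computed at B3LYP-D3(BJ)/def2-TZVP to the tenth.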